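The bonds at stake in `O[C:3](=[O:7])/[CH:2]=[CH:1]/O>>O[C:3]1=[CH:2][CH:1](O)[O:7]1` are C1-O7, C1-C2, C3-C2 and C3-O7. Sorted by what happens to the bonds, this step stands with steps that start from one molecule, from a public data set, recomputed alike, in which likewise a carbon-oxygen bond forms, a carbon-carbon single bond becomes a double bond, a carbon-carbon double bond becomes a single bond and a carbon-oxygen double bond becomes a single bond. In the steps of one class the same bonds change and the same ones share an atom; the members have at most 9 non-hydrogen atoms. The reactant is an open chain of three carbons, a carboxylic acid with a hydroxy group at the other end of the chain. C3 is the acid carbon: it bears a hydroxy group and the doubly bonded O7, and a single bond joins it to C2. C2 carries one hydrogen and is joined to C1 by a double bond. C1 carries one hydrogen and the second hydroxy group, drawn trans to the acid group across that double bond. The carbonyl oxygen O7 is the atom that binds to the other end of the chain: C1-O7 forms, the one new bond between heavy atoms. C1-C2 drops to a single bond, C3-C2 rises to a double bond and C3-O7 drops to a single bond. No bond breaks outright. The product is a four-membered ring of C1, C2, C3 and O7, in which C1 is a saturated carbon with its hydroxy group beside the ring oxygen, and C3 keeps a hydroxy group on the new ring double bond. Both barriers are electronic energies in the gas phase, counted from the minimum at the reactant end of the path, on geometries from B3LYP-D3(BJ)/def2-SVP. Between M06-2X/def2-TZVP and ωB97M-V/def2-TZVP this step's barrier moves by -2.1 kcal/mol: from 48.0 kcal/mol to 45.9 kcal/mol. The class's own record, 123 steps computed alike: a median move of -2.5 kcal/mol, eight of ten from -3.0 kcal/mol to -2.0 kcal/mol: this step lies inside that span. Take the barrier at M06-2X/def2-TZVP of a next step computed alike and add the median of its class; the barrier at ωB97M-V/def2-TZVP should lie within 0.5 kcal/mol of that: in the class itself that held for eight of ten or more of the steps. With nothing added this step's barriers at M06-2X/def2-TZVP and at ωB97M-V/def2-TZVP lie 2.1 kcal/mol apart; with the median added the sum reads 45.5 kcal/mol and misses by 0.4 kcal/mol: within the allowance. This step is one of the 123 steps counted.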